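Look with me at the groups around the reacting atoms, here in the drawing: `C[C:8](/[CH:5]=[N:3]/c1ccc(OC(F)(F)F)cc1)=[N+:9]=[N-:6]>>C[c:8]1[cH:5][n:3](-c2ccc(OC(F)(F)F)cc2)[n:6][n:9]1`. As drawn, from left to right, this step is a ring closure of an alpha-diazoimine to a 1,2,3-triazole.

What do you see on the left? You see an open chain with a methyl group on C8. The other two partners of C8 are C5 and the diazo unit, whose nitrogens are N9 and N6. N9 bears a formal plus charge, and N6 bears a formal minus charge. C5 holds one hydrogen and a double bond to N3. And what sits on N3? It carries a benzene ring, and that ring has a trifluoromethoxy group para to N3.

Now the right side. You find a triazole, a ring of five atoms, joined to the benzene ring, and the molecule has no formal charge anywhere.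

Which two atoms become partners? They are N3 and N6, the two ends of the chain N3, C5, C8, N9, N6. N3-N6 forms, and it is the one new bond of the step: it ties the imine nitrogen to the terminal nitrogen of the diazo unit. Which bond is gone? None is: the drawing has every atom of the left side still attached on the right, and no bond breaks. Write the ring with alternating double bonds and you can read off three further changes. C5-C8 rises to a double bond. N3-C5 drops to a single bond, and so does C8-N9.

By reaction energy is meant the difference between the minima at the two ends of the path; the energies are electronic, in the gas phase; both levels are run on one set of geometries, from B3LYP-D3(BJ)/def2-SVP. This step's reaction energy reads -20.3 kcal/mol at B3LYP-D3(BJ)/def2-SVP and -25.4 kcal/mol at ωB97M-V/def2-TZVP; that is a shift of -5.1 kcal/mol. Among the 38 steps counted for this class, shifts run from -5.4 kcal/mol to -4.7 kcal/mol in eight cases of ten, with a median of -5.1 kcal/mol; among those counted, this step lies inside that span. For a further step in this class, the class's rule gives its reaction energy at ωB97M-V/def2-TZVP as the one at B3LYP-D3(BJ)/def2-SVP less 5.1 kcal/mol, usually to within 0.4 kcal/mol (how far the span above reaches from its median); what the margin covers is the shift's spread among the counted steps, not the error of either level. On this step -20.3 kcal/mol less 5.1 kcal/mol gives -25.4 kcal/mol, which is the value computed at ωB97M-V/def2-TZVP to the tenth.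

How often such an estimate holds was counted on some computed cases of the class; for further cases it may hold less often.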